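In the reaction `c1c(-c2oc3c(N4S(=O)(CCC4)=O)cc(C)cc3c(c2O)=O)cc(c([c:8]1)OC[CH:1]=[CH2:4])C#N>>c12c(c(=O)c(c(o1)-c1c[c:8]3c(OC[CH:1][CH2:4]3)c(c1)C#N)O)cc(cc2N1CCCS1(=O)=O)C`, C8 is a ring carbon of the aryl group that bears the unpaired electron and no hydrogen. One ring neighbour of C8 carries the allyloxy oxygen and the other carries a hydrogen. The cyano group stands on the next ring carbon beyond the oxygen-bearing one. From that oxygen the chain runs through a methylene group to C1, which is double-bonded to the terminal methylene carbon C4. C4 and C8 are unbonded in the reactant and joined in the product, so C4-C8 forms. C4-C1 drops to a single bond, and the unpaired electron stands on C1 in the product. Read left to right, the step is a six-membered ring closure by an aryl radical onto an allyl group.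

Two questions concern the geometry of the transition state. How long is the new bond there, and how far has C4-C1 changed from its length in the reactant? The computed structure has C4-C8 measuring 2.31 Å at the saddle, together with a C4-C1 separation of 1.34 Å at the transition state. Set beside these stands C4-C1 measuring 1.32 Å at the start of the path. The closed ring has a C4-C8 distance of 1.51 Å at the path's end, and with it C4-C1 measuring 1.48 Å at the path's product end.

What remains open is the energy of the step. For the energies, the scale is gas-phase electronic energy, from the starting minimum. Both geometries and energies were obtained with OrbMol v2 (a neural network potential). How high is the climb to the transition state? The closure requires a barrier of 7.5 kcal/mol. And where does the step finish? The calculation returns a reaction energy of -39.1 kcal/mol, from one end of the path to the other. The path was traced from a single starting conformer. The potential imitates ωB97M-V with def2-TZVPD.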